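Start with what sits at the reacting atoms, as drawn: `[CH:2]#[N+:4][NH-:1].CNC(=O)[CH:9]=[CH2:8]>>CNC(=O)[C@@H:9]1[NH:1][N:4]=[CH:2][CH2:8]1`. As drawn, from left to right, this step is a 1,3-dipolar cycloaddition of a nitrile imine to an alkene.

The nitrile imine `[CH:2]#[N+:4][NH-:1]` is a chain of three heavy atoms: C2, N4 and N1. C2 is the carbon end; it carries one hydrogen and is joined to N4 by a triple bond. N4 is the middle atom, with a formal plus charge and nothing on it beyond its two neighbours. N1 is the nitrogen end, with one hydrogen and a formal minus charge. Hydrogen is the sole substituent at each end of this molecule.

The alkene `CNC(=O)[CH:9]=[CH2:8]` has C8 and C9 in its double bond. C8 is the methylene end, with two hydrogens and no other group. C9 carries one hydrogen and the amide group, attached through the carbonyl carbon. The amide nitrogen holds one hydrogen and one methyl group. The amide group sits directly on C9, and C8 stands one bond away from it.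

Now the pairing. The carbon end of the nitrile imine bonds to the methylene end of the alkene, and its nitrogen end bonds to the carbon that bears the amide group. Two bonds form: C2-C8 and N1-C9. C2-N4 drops to a double bond, and C8-C9 drops to a single bond.

The product `CNC(=O)[C@@H:9]1[NH:1][N:4]=[CH:2][CH2:8]1` is a neutral five-membered ring closed by those two new bonds, with the formal charges gone and C9 now a stereocentre.

Both barriers count from the separated molecules, at B3LYP-D3(BJ)/def2-SVP in the gas phase, with geometries and harmonic frequencies of that level; in this class two molecules meet at the saddle point. Added here is the change in zero-point energy, the energy that a molecule's vibrations keep even at absolute zero. This reaction's barrier: 2.9 kcal/mol in electronic energy, 4.3 kcal/mol with zero-point energy; the correction is +1.4 kcal/mol. Four in five of 176 counted reactions of the class show a correction from +0.8 kcal/mol to +1.6 kcal/mol, median +1.4 kcal/mol. For a further reaction of the class: its electronic barrier plus 1.4 kcal/mol, margin 0.6 kcal/mol: enough in at least four of five counted reactions. Here: 2.9 kcal/mol plus 1.4 kcal/mol makes 4.3 kcal/mol, against 4.3 kcal/mol computed: 0.0 kcal/mol apart, inside the margin.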